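The ring of atoms in which the bonds change is the thing to establish, and the reaction as drawn is where to establish it from: `C=C/[CH:2]=[N+:3](/C)[O-:8].C/[CH:6]=[CH:4]/[N+](=O)[O-]>>C=C[C@@H:2]1[N:3](C)[O:8][C@H:4]([N+](=O)[O-])[C@H:6]1C`. As drawn, from left to right, this step is a 1,3-dipolar cycloaddition of a nitrone to an alkene. What do the labels say? C2 carries the vinyl group and is double-bonded to N3, N3 carries a methyl group and O8, C4 carries the nitro group and is double-bonded to C6, and C6 carries a methyl group. In the product C2 is bonded to C6 and O8 is bonded to C4. So C2-C6 and O8-C4 are the two new bonds, while C2-N3 drops to a single bond and C6-C4 drops to a single bond. At the saddle point the reacting atoms C2, N3, O8, C4 and C6 form a ring of five atoms, and this saddle point is exo, with the nitro group as the reference group.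

Which level found these structures? The saddle point and the minima on both sides were optimised at B3LYP-D3(BJ)/def2-SVP, and every other level in this account is a single point on those geometries. Three questions stay open. How high is the barrier at the geometry's own level? What is the reaction energy there? And how far does each number differ at another level?

The terms have to be fixed beforehand: energies are given in electronic energy at B3LYP-D3(BJ)/def2-SVP in the gas phase and a barrier is counted from the separated molecules, unless something else is named. For the height of the barrier, the calculation arrives at a 10.3 kcal/mol barrier at B3LYP-D3(BJ)/def2-SVP in the gas phase, in electronic energy, above the separated molecules. And the step from the two reactants to the ring product? It comes out with a -26.1 kcal/mol reaction energy at B3LYP-D3(BJ)/def2-SVP in the gas phase, in electronic energy, between the separate, relaxed molecules of the two sides.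

A sceptic stops here, with each number tied to one level, and asks to hear another. Take M06-2X/6-311+G(d,p) next, a single point on the structures already in hand. What barrier does it give? Its energies yield a 13.3 kcal/mol barrier at M06-2X/6-311+G(d,p)//B3LYP-D3(BJ)/def2-SVP in the gas phase, in electronic energy, above the separated molecules. For the step as drawn, the same geometries bring a -33.1 kcal/mol reaction energy at M06-2X/6-311+G(d,p)//B3LYP-D3(BJ)/def2-SVP in the gas phase, in electronic energy, between the separate, relaxed molecules of the two sides. How large is the shift for the barrier? From B3LYP-D3(BJ)/def2-SVP to M06-2X/6-311+G(d,p)//B3LYP-D3(BJ)/def2-SVP the barrier, counted from the separated molecules, rises by 3.0 kcal/mol; both barriers are in electronic energy in the gas phase.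

One level remains to be examined, ωB97X-D/6-311+G(d,p), and the same questions apply to it. On those geometries it brings a 14.6 kcal/mol barrier at ωB97X-D/6-311+G(d,p)//B3LYP-D3(BJ)/def2-SVP in the gas phase, in electronic energy, above the separated molecules. The step as drawn then stands at a -30.3 kcal/mol reaction energy at ωB97X-D/6-311+G(d,p)//B3LYP-D3(BJ)/def2-SVP in the gas phase, in electronic energy, between the separate, relaxed molecules of the two sides. What is the shift for the barrier this time? From B3LYP-D3(BJ)/def2-SVP to ωB97X-D/6-311+G(d,p)//B3LYP-D3(BJ)/def2-SVP the barrier, counted from the separated molecules, rises by 4.3 kcal/mol; both barriers are in electronic energy in the gas phase.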